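`CCOC(=O)[C:8](=[O:1])[CH2:9][SiH:2](C)C>>CCOC(=O)[C:8]([O:1][SiH:2](C)C)=[CH2:9]` is the ethoxycarbonyl member, `C[SiH:2](C)[CH2:9][CH:8]=[O:1]>>C[SiH:2](C)[O:1][CH:8]=[CH2:9]` the hydrogen member. The pair shown is made of two reactions of a single class: from left to right as drawn, a 1,3-shift of a silyl group from carbon to oxygen each time. One change separates the two structures: C8 carries an ethoxycarbonyl group in the ethoxycarbonyl member and a hydrogen atom in the hydrogen member. On the left-hand side, the ethoxycarbonyl member has a ketone at C8 with the ester group attached to it, and the hydrogen member has an aldehyde with C8 as its carbonyl carbon; in both, a dimethylsilyl group sits on the methylene carbon C9 through Si2. On the right-hand side, each member is a dimethylsilyl ether of an enol, with a terminal methylene end at C9. The bond changes are the same in both reactions. The Si2-O1 bond forms and the Si2-C9 bond breaks. C9-C8 rises to a double bond and C8-O1 drops to a single bond. The changed group stands directly on C8 on both sides, and C8 is itself one of the atoms whose bonds change. Between C8 and Si2 stands one atom on each side: C9 on the left-hand side, O1 on the right-hand side.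
Both reaction energies are defined alike: the difference between the reactant and the product, each at its lowest located minimum, with the left-hand side subtracted; the reaction energies compared come from the single level B3LYP-D3(BJ)/def2-SVP, for the gas phase; the same structures, optimised at B3LYP-D3(BJ)/def2-SVP, are used for both kinds of energy, and the harmonic frequencies come from that level; two reaction energies within 1.0 kcal/mol of each other are too close to call; otherwise the more negative one is named as the lower; in the free energies the temperature is 298.15 K and each molecule is an ideal gas at 1 atm. The ethoxycarbonyl member has a reaction energy of -12.8 kcal/mol in electronic energy, the hydrogen member one of -9.5 kcal/mol: the ethoxycarbonyl member is lower in reaction energy by 3.3 kcal/mol. In free energy the reaction energy of the ethoxycarbonyl member is -12.4 kcal/mol and that of the hydrogen member -8.8 kcal/mol; the ethoxycarbonyl member's reaction energy is the lower of the two, by 3.6 kcal/mol. The hydrogen member's reaction energy less the ethoxycarbonyl member's equals the energy of an exchange on paper, in which the hydrogen member's reaction runs forwards and the ethoxycarbonyl member's backwards. As the kind of energy changes, the ethoxycarbonyl member's reaction energy shifts by +0.4 kcal/mol, the hydrogen member's by +0.7 kcal/mol; that takes the difference from +3.3 kcal/mol to +3.6 kcal/mol: a change of 0.3 kcal/mol. For this class the count runs over 196 pairs, which draw on 185 reactions: a reaction energy shifts by 0.5 kcal/mol in the median, a difference by 0.6 kcal/mol (sizes only); eight in ten differences change by 1.2 kcal/mol at most; 145 pairs can be ranked in electronic energy, and in free energy the ranking is unchanged in 136, reversed in none and lost, as too close, in 9; that count includes this pair. If the pair is a new one of this class, take the difference as it stands in electronic energy and use that value in free energy: eight pairs out of ten stay within 1.2 kcal/mol; of the 145 ranked pairs the ranking survives in 136; in this class one reaction energy alone shifts no more than a difference changes: 0.5 kcal/mol against 0.6 kcal/mol in the median; the accuracy of the harmonic treatment is not what these counts test. This pair: a change of 0.3 kcal/mol in the difference, within the 1.2 kcal/mol that covers eight pairs in ten; in electronic energy as in free energy, the lower reaction energy belongs to the ethoxycarbonyl member.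

How often such an estimate holds was counted on some computed cases of the class; for further cases it may hold less often.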